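On the diene `C[C:6]([CH:2]=[CH2:9])=[CH2:1]`, a methyl group stands on C6, one of the two inner carbons, while the other inner carbon, C2, carries a hydrogen. The two outer carbons, C1 and C9, are plain methylene ends. C1 is attached to C6, so the methyl group stands next to that end; C9 is attached to C2. The partner is the aldehyde `C1CC1[CH:8]=[O:7]`, cyclopropanecarbaldehyde. Its carbonyl carbon, C8, carries a hydrogen and a cyclopropyl group, so the three-membered carbon ring stands directly on a reacting atom. The carbonyl oxygen, O7, is bonded to C8 alone.

Two bonds form: C9-C8 forms between one methylene end and the carbonyl carbon, and C1-O7 forms between the other methylene end and the carbonyl oxygen. In the same step, C2-C6 rises to a double bond, C9-C2 drops to a single bond, C6-C1 drops to a single bond, and C8-O7 drops to a single bond. At the transition state, the reacting atoms form a ring of six atoms, and the approach is endo.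

The product is `C[C:6]1=[CH:2][CH2:9][C@H:8](C2CC2)[O:7][CH2:1]1`, a dihydropyran. Its six-membered ring has five carbons and one oxygen, and runs O7, C1, C6, C2, C9, C8 and back to O7. The methyl group is still on C6, which now carries the ring's double bond to C2. C1 has become a ring methylene between C6 and O7, and C9 a ring methylene between C2 and C8. The cyclopropyl group is still on C8, its ring intact as drawn, and C8, bonded to O7, is now a stereocentre.

This reaction's class has a card, which rests on 30 reactions of our own computing; each is, as drawn, a hetero-Diels-Alder reaction of a diene with a heterodienophile, and has a path that joins its two ends; all of them are computed here along the path that takes the endo approach, and pair a 2-substituted open-chain diene with an aliphatic aldehyde. Energies are electronic energies at ωB97M-V/def2-TZVP//B3LYP-D3(BJ)/def2-SVP in the gas phase; a barrier counts from the separated molecules. The card's median barrier is 27.0 kcal/mol, and eight of ten of its barriers lie between 19.1 kcal/mol and 29.4 kcal/mol. With each member left out in turn, the median of the others misses its barrier by 2.6 kcal/mol on the mean and comes within two kcal/mol for 60% of them. Left out in its turn, this reaction is given 27.0 kcal/mol. The calculation gives a barrier of 30.6 kcal/mol. This barrier lies over the upper end of the span in which eight of ten of the card's barriers lie. The estimate is 3.6 kcal/mol too low; this miss is larger than the card's mean error, 2.6 kcal/mol. At the saddle point, for C9-C8 the card's middle eight tenths run from 2.03 Å to 2.10 Å, the card's estimate is 2.06 Å, the calculated length 2.05 Å; for C1-O7 the card's middle eight tenths run from 1.95 Å to 2.04 Å, the card's estimate is 2.00 Å, the calculated length 2.02 Å. As judged by how far its bonds have changed, the saddle point is central.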